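Start at the reactant end of the path and take only what is drawn: `CCC[C:5]#[N+:4][S-:2].c1cncc([C:9]#[CH:8])c1>>CCC[c:5]1[n:4][s:2][c:9](-c2cccnc2)[cH:8]1`. In the nitrile sulfide C5 carries the propyl chain and shares a triple bond with N4, which bears the formal positive charge; N4 is bonded to S2, which bears the formal negative charge. In the alkyne, C9 carries the pyridine ring and shares a triple bond with C8, and C8 carries the terminal hydrogen.

As drawn, from left to right, this step is a 1,3-dipolar cycloaddition of a nitrile sulfide to an alkyne.

The drawn product holds a five-membered ring of three carbons, one nitrogen and one sulfur. Two bonds form to make it, C5-C8 and S2-C9. The labels fix the pairing: S2 goes to C9, the carbon bearing the pyridine ring, and C5 goes to the terminal carbon C8. In that ring S2 stands between N4 and C9, C8 stands between C5 and C9 and keeps its hydrogen, C5 keeps the propyl chain, and C9 keeps the pyridine ring. C5-N4 and C8-C9, both triple as drawn at the reactant end, stay inside the ring as links between the same atoms.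

The drawing leaves open where the transition state lies, how high the barrier is, and how the two new bonds share the path, and a sceptic takes none of that on faith. From here on, energies are given in electronic energy at B3LYP-D3(BJ)/def2-SVP in the gas phase, unless something else is named, and a barrier is counted from the complex of the two partners. Throughout, the bond orders are of Wiberg's kind, in the IAO basis.

Where on the path does the transition state lie? The transition state comes at 18% of the stretch of the path in which the bonds change. Judged by how far the bond changes have come, the transition state is early.

How far apart do C5 and C8 stand at that point, and S2 and C9? 18% into the stretch of the path in which the bonds change, the electronic energy at B3LYP-D3(BJ)/def2-SVP in the gas phase stands at 15.9 kcal/mol above the complex of the two partners; C5-C8 is 2.23 Å long (bond order 0.25), S2-C9 is 2.92 Å long (0.16).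

How high is that climb? The calculation finds a 15.9 kcal/mol barrier in electronic energy above the complex of the two partners at B3LYP-D3(BJ)/def2-SVP in the gas phase. Right beside that comes a 19.6 kcal/mol barrier in electronic energy above the complex of the two partners at ωB97M-V/def2-TZVP//B3LYP-D3(BJ)/def2-SVP in the gas phase.

Do C5-C8 and S2-C9 change together or one after the other? C5-C8 is half changed at 36% of the stretch of the path in which the bonds change, and S2-C9 is half changed at 53% of that stretch.

Does the path break into separate stages? The path runs in one stage.

What do C5-C8 and S2-C9 look like at a point further along? 51% into the stretch of the path in which the bonds change, the electronic energy at B3LYP-D3(BJ)/def2-SVP in the gas phase stands at 8.1 kcal/mol below the complex of the two partners; C5-C8 is 1.63 Å long (bond order 0.92), S2-C9 is 2.64 Å long (0.56).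

Finished there? At 51% of that stretch the path is not yet at its end: the energy there lies 62.0 kcal/mol above the minimum at the product end of the path. The calculation gives a reaction energy in electronic energy between the minima at the two ends of the path at B3LYP-D3(BJ)/def2-SVP in the gas phase that comes to -70.1 kcal/mol.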